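`CN(C)C(=O)[C:1]1=[CH:4][CH:6]=[CH:3][CH2:7][S:5](=O)(=O)[CH2:2]1`

The bonds to account for are C7-S5 and C2-S5, which have to break, in this reaction: `CN(C)C(=O)[C:1]1=[CH:4][CH:6]=[CH:3][CH2:7][S:5](=O)(=O)[CH2:2]1>>CN(C)C(=O)[C:1](/[CH:4]=[CH:6]\[CH:3]=[CH2:7])=[CH2:2].O=[S:5]=O`. The step drawn here, read from left to right, is a cheletropic loss of sulfur dioxide from a 2,7-dihydrothiepine 1,1-dioxide to a hexa-1,3,5-triene whose middle double bond is cis along the chain. The reactant is a seven-membered ring, running from S5 through C2, C1, C4, C6, C3 and C7 and back to S5. S5 carries two oxygens by double bonds, and its two ring neighbours, C2 and C7, are methylene carbons. C2 is bonded to C1, and C7 is bonded to C3. C1 bears the dimethylamide group and shares a ring double bond with C4, while C6 and C3 share the other ring double bond. C4, C6 and C3 each carry one hydrogen. No new link between separate atoms has to be made: C7-S5 breaks and C2-S5 breaks, and S5 leaves with its two oxygens as sulfur dioxide. In the open chain, C1-C2 rises to a double bond, C7-C3 rises to a double bond and C6-C4 rises to a double bond. C4-C1 drops to a single bond, and C3-C6 drops to a single bond. C2 and C7 are now the methylene ends of the triene. The geometries come from B3LYP-D3(BJ)/def2-SVP; the barriers, electronic energies in the gas phase, count from the reactant at its lowest located minimum. At B3LYP-D3(BJ)/def2-SVP this step's barrier is 19.6 kcal/mol, at B3LYP-D3(BJ)/def2-TZVP 24.0 kcal/mol: a move by +4.4 kcal/mol. Its class, 109 steps computed alike, has a median of +4.9 kcal/mol for that change, with eight of ten from +4.3 kcal/mol to +5.3 kcal/mol: this step lies inside that span. Take the barrier at B3LYP-D3(BJ)/def2-SVP of a next step computed alike and add the median of its class; the barrier at B3LYP-D3(BJ)/def2-TZVP should lie within 0.6 kcal/mol of that: eight of ten or more of the counted steps lay inside. Taken as it is, this step's barrier at B3LYP-D3(BJ)/def2-SVP misses the one at B3LYP-D3(BJ)/def2-TZVP by 4.4 kcal/mol; the sum with the median, 24.5 kcal/mol, is 0.5 kcal/mol off, within the allowance. This step is itself among the 109 steps counted. On the same geometries the more reliable ωB97M-V/def2-TZVP gives this step a barrier of 35.9 kcal/mol.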